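In `COC(=O)[C:4]#[N+:3][N-:8]C.C[C:2]#[C:5]c1ccco1>>COC(=O)[c:4]1[n:3][n:8](C)[c:5](-c2ccco2)[c:2]1C`, each reacting atom of the left-hand side can be read for what it carries. C4 bears the methyl ester group through the carbonyl carbon, and a triple bond joins it to N3, the atom with the formal positive charge. N8 is bonded to N3, has the formal negative charge and bears a methyl group. In the second partner a triple bond joins C2 and C5. C2 bears a methyl group, while C5 bears a furan ring, attached through the ring carbon beside the ring oxygen.

The step drawn here, read from left to right, is a 1,3-dipolar cycloaddition of a nitrile imine to an alkyne.

As drawn, two bonds form: C4-C2 and N8-C5. The drawn product has a ring of five atoms, with N3 and N8 as neighbours and C4, C2 and C5 as its carbons. The ester group stays on C4, beside N3 and C2. The furan ring stays on C5, between C2 and N8, so it stands next to the methyl group on N8. The methyl group on C2 lies between the ester group and the furan ring.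

The drawing leaves open where the transition state lies, how high it stands, and in what sequence the two bonds form. For the path itself, what follows is electronic energy at B3LYP-D3(BJ)/def2-SVP in the gas phase wherever nothing else is named, with each barrier counted from the complex of the two partners. Charges are IAO charges and bond orders are Wiberg bond orders in the IAO basis.

Where on the path does the transition state lie? The transition state is reached at 19% of the stretch of the path in which the bonds change. How high does it stand? The climb comes out as a barrier of 12.2 kcal/mol in electronic energy above the complex of the two partners at B3LYP-D3(BJ)/def2-SVP in the gas phase, and beside it stands a barrier of 14.1 kcal/mol in electronic energy above the complex of the two partners at ωB97M-V/def2-TZVP//B3LYP-D3(BJ)/def2-SVP in the gas phase. How far have the two forming bonds come at that point? The two forming bonds have made 15% of their change in bond order at the transition state, on average: by that measure (under 40% early, over 60% late) it is early; where it lies on the way, in per cent of the stretch, is another measure.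

Do C4-C2 and N8-C5 change together, or one after the other? Along the path C4-C2 changes before N8-C5. C4-C2 reaches half of its change at 41% of the stretch of the path in which the bonds change, and N8-C5 reaches half of its change at 63% of that stretch.

The pairs to watch are C4 with C2 and N8 with C5. 51% into the stretch of the path in which the bonds change, the electronic energy at B3LYP-D3(BJ)/def2-SVP in the gas phase stands at 7.7 kcal/mol below the complex of the two partners; C4-C2 is 1.77 Å long (bond order 0.82), N8-C5 is 2.22 Å long (0.45). Then C5, the carbon that holds the furan ring, and N8, which holds its methyl group, are the atoms to read. 97% into that stretch the energy stands at -73.9 kcal/mol; C4-C2 is 1.46 Å long (bond order 1.23), N8-C5 is 1.51 Å long (1.09).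

At 97% of that stretch the path is not yet at its end: the energy there lies 30.7 kcal/mol above the minimum at the product end of the path. The step as drawn carries a -104.6 kcal/mol reaction energy in electronic energy between the minima at the two ends of the path at B3LYP-D3(BJ)/def2-SVP in the gas phase.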